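Groups on the reacting atoms in `C[C:3]([O:5][C@H:6](c1ccc(F)cc1)[CH:7]=[CH2:4])=[NH:8]>>C[C:3](=[O:5])[NH:8][CH2:4]/[CH:7]=[CH:6]/c1ccc(F)cc1`: C6 carries O5 and the para-fluorophenyl ring and is bonded to the vinyl carbon C7, whose terminal carbon is C4; C3 carries a methyl group, O5 and the imine nitrogen N8.

The step drawn here, read from left to right, is a [3,3]-sigmatropic rearrangement of an allylic imidate to an amide (the Overman type).

N8-C4 forms and O5-C6 breaks. C3-O5 rises to a double bond and C6-C7 rises to a double bond, while N8-C3 drops to a single bond and C7-C4 drops to a single bond. At the transition state the reacting atoms form a ring of six atoms, a chair.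

What would one guess from the drawing? The forecaster reasoned that the bonds would shift in one event, with no high-energy ionic intermediate. It expected the cyclic transition state to carry the cost of partly made and partly broken bonds. The aryl ring on C6 should stabilise positive character developing there, and that should lower the barrier. Conjugation of the new double bond with the ring should help further. The fluorine should matter little.

For the energy of the step, the forecaster reasoned that a stronger carbon-oxygen double bond would replace a carbon-nitrogen double bond. It expected further gain from the amide and from an alkene conjugated with the ring. The step should come out clearly downhill.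

Now the height of the climb. Unless something else is named, an energy here is an electronic energy at ωB97M-V/def2-TZVP on geometries from B3LYP-D3(BJ)/def2-SVP in the gas phase and a barrier is counted from the reactant at its lowest located minimum. The calculation finds a 38.7 kcal/mol barrier at ωB97M-V/def2-TZVP//B3LYP-D3(BJ)/def2-SVP in the gas phase, in electronic energy, above the reactant at its lowest located minimum. The blind forecast of 25.0 kcal/mol for the barrier in electronic energy above the reactant at its lowest located minimum at ωB97M-V/def2-TZVP//B3LYP-D3(BJ)/def2-SVP in the gas phase proved 13.7 kcal/mol too low.

Next the kinds of energy, starting from that bare electronic value. Zero-point energy brings a 37.4 kcal/mol barrier at ωB97M-V/def2-TZVP//B3LYP-D3(BJ)/def2-SVP in the gas phase, in electronic energy with zero-point energy, above the reactant at its lowest located minimum. Enthalpy gives a 37.0 kcal/mol barrier at ωB97M-V/def2-TZVP//B3LYP-D3(BJ)/def2-SVP in the gas phase, in enthalpy, above the reactant at its lowest located minimum. What a rate expression takes is the gap between the saddle point and the reactant, and that comes next. The harmonic treatment yields a 38.4 kcal/mol barrier at ωB97M-V/def2-TZVP//B3LYP-D3(BJ)/def2-SVP in the gas phase, in free energy (harmonic, 1 atm), above the reactant at its lowest located minimum. Treating the low modes after Grimme yields a 37.9 kcal/mol barrier at ωB97M-V/def2-TZVP//B3LYP-D3(BJ)/def2-SVP in the gas phase, in free energy (low modes after Grimme, 1 atm), above the reactant at its lowest located minimum. Changing the standard state brings a 38.4 kcal/mol barrier at ωB97M-V/def2-TZVP//B3LYP-D3(BJ)/def2-SVP in the gas phase, in free energy (harmonic, 1 M), above the reactant at its lowest located minimum and a 37.9 kcal/mol barrier at ωB97M-V/def2-TZVP//B3LYP-D3(BJ)/def2-SVP in the gas phase, in free energy (low modes after Grimme, 1 M), above the reactant at its lowest located minimum.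

Now the level of theory. Keeping the structures of the saddle point and of the minima on both sides as B3LYP-D3(BJ)/def2-SVP gave them, the barrier in electronic energy above the reactant at its lowest located minimum in the gas phase is 33.0 kcal/mol at B3LYP-D3(BJ)/def2-SVP, 31.8 kcal/mol at B3LYP-D3(BJ)/6-31G(d), 34.7 kcal/mol at PBE0-D3(BJ)/def2-TZVP, 40.4 kcal/mol at ωB97X-D/def2-SVP and 38.7 kcal/mol at ωB97M-V/def2-TZVP. One at a time against the geometry's own level, going from B3LYP-D3(BJ)/def2-SVP to B3LYP-D3(BJ)/6-31G(d)//B3LYP-D3(BJ)/def2-SVP, in electronic energy in the gas phase, lowers the barrier, counted from the reactant at its lowest located minimum, by 1.2 kcal/mol. Next, going from B3LYP-D3(BJ)/def2-SVP to PBE0-D3(BJ)/def2-TZVP//B3LYP-D3(BJ)/def2-SVP, in electronic energy in the gas phase, raises the barrier, counted from the reactant at its lowest located minimum, by 1.7 kcal/mol. And going from B3LYP-D3(BJ)/def2-SVP to ωB97X-D/def2-SVP//B3LYP-D3(BJ)/def2-SVP, in electronic energy in the gas phase, raises the barrier, counted from the reactant at its lowest located minimum, by 7.4 kcal/mol.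

Solvent comes last, two continuum models for each of two solvents. For the first solvent, the barrier, counted from the reactant at its lowest located minimum, falls by 3.0 kcal/mol on the way from the gas phase into a conductor-like polarizable continuum model of acetonitrile, at B3LYP-D3(BJ)/def2-SVP, in electronic energy, and the barrier, counted from the reactant at its lowest located minimum, falls by 3.0 kcal/mol on the way from the gas phase into the SMD (solvation model based on density) continuum model of acetonitrile, at B3LYP-D3(BJ)/def2-SVP, in electronic energy. For the second, the barrier, counted from the reactant at its lowest located minimum, falls by 1.5 kcal/mol on the way from the gas phase into a conductor-like polarizable continuum model of toluene, at B3LYP-D3(BJ)/def2-SVP, in electronic energy, and the barrier, counted from the reactant at its lowest located minimum, falls by 1.5 kcal/mol on the way from the gas phase into the SMD (solvation model based on density) continuum model of toluene, at B3LYP-D3(BJ)/def2-SVP, in electronic energy.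

Then where the step leads. The path ends with a -26.1 kcal/mol reaction energy at ωB97M-V/def2-TZVP//B3LYP-D3(BJ)/def2-SVP in the gas phase, in electronic energy, between the minima at the two ends of the path. Beside it stands a -30.3 kcal/mol reaction energy at B3LYP-D3(BJ)/def2-SVP in the gas phase, in electronic energy, between the minima at the two ends of the path. The third figure is a -18.6 kcal/mol reaction energy at ωB97M-V/def2-TZVP//B3LYP-D3(BJ)/def2-SVP in the gas phase, in electronic energy, between the reactant and the product, each at its lowest located minimum. The blind forecast of -17.0 kcal/mol for the reaction energy in electronic energy between the reactant and the product, each at its lowest located minimum at ωB97M-V/def2-TZVP//B3LYP-D3(BJ)/def2-SVP in the gas phase proved 1.6 kcal/mol too high, which counts as a hit.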